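`C[S@:9](=[O:1])[CH2:7][CH2:4]c1ccc(OC(F)(F)F)cc1`

On the sulfur S9 of the reactant sit a methyl group, the oxygen O1 and the methylene carbon C7; next to C7 stands a second methylene carbon, C4, which bears H4 and an aryl ring with a trifluoromethoxy group para to C4: `C[S@:9](=[O:1])[CH2:7][CH2:4]c1ccc(OC(F)(F)F)cc1>>C[S:9][OH:1].FC(F)(F)Oc1ccc([CH:4]=[CH2:7])cc1`. As drawn, from left to right, this step is a sulfoxide syn elimination. The reactant, `C[S@:9](=[O:1])[CH2:7][CH2:4]c1ccc(OC(F)(F)F)cc1`, is drawn with a defined configuration at S9 and with no formal charge on any atom. Its reacting atoms form an unbranched chain of five: O1 is bonded to S9, S9 to C7, C7 to C4 and C4 to H4. H4 and O1 stand at the two ends of this chain. One molecule is drawn on the left and two on the right. H4 passes from C4 to O1: H4-C4 breaks and H4-O1 forms. C7-S9 breaks, and this separates the sulfur from the carbon chain. C4-C7 rises to a double bond. The alkene product is `[CH2:7]=[CH:4]c1ccc(OC(F)(F)F)cc1`, a styrene with the trifluoromethoxy group para to the vinyl group. The sulfur product is `C[S:9][OH:1]`, methanesulfenic acid, in which S9 carries the methyl group and O1, and O1 carries the former H4. The sulfur-oxygen bond is drawn double in the reactant and single in this acid, and S9 bears no configuration mark there. All barriers rest on electronic energies from B3LYP-D3(BJ)/def2-SVP; every barrier is taken from the reactant at its lowest located minimum; a solvent model enters by single points alone, on the geometries optimised in the gas phase. This step's barrier is 23.7 kcal/mol in the gas phase and 25.8 kcal/mol in a conductor-like polarizable continuum model of acetonitrile: a change of +2.1 kcal/mol. Across the 106 steps counted in this class, the barrier shifts by a median of +2.0 kcal/mol, in eight of ten steps by +0.8 kcal/mol to +3.0 kcal/mol; this step is one of the counted; it lies within that span. Turning to a further step of this class, its barrier in the gas phase plus 2.0 kcal/mol stands for the one in the conductor-like model of acetonitrile, in most cases within 1.2 kcal/mol, the span's greatest distance from the median; the margin is as wide as the shift scatters in the class and says nothing of a model's accuracy; the margin of this class is larger than half of its median shift (1.2 kcal/mol against 2.0 kcal/mol): in eight of ten counted steps the barrier shifts the same way, by +0.8 kcal/mol at one end and +3.0 kcal/mol at the other. With this step's own numbers the rule reads 23.7 kcal/mol plus 2.0 kcal/mol, or 25.7 kcal/mol; computed in the conductor-like model of acetonitrile, the barrier is 25.8 kcal/mol; the gap, 0.1 kcal/mol, lies inside the margin; had nothing been added, 2.1 kcal/mol would lie between the two.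

How often such an estimate holds was counted on some computed cases of the class; for further cases it may hold less often.

This step's gas-phase barrier is better taken from ωB97M-V/def2-TZVP, which on the same geometries gives 34.8 kcal/mol.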